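What sits at the reacting atoms? Read it off the drawing with me, `CCO[C:8](=[CH2:1])[CH2:3][Se@:7](C)=[O:2]>>CCO[C:8]([CH2:1][O:2][Se:7]C)=[CH2:3]`: you find an ethoxy group on C8 and a methyl group on Se7.

The step drawn here, read from left to right, is a [2,3]-sigmatropic rearrangement of an allylic sulfoxide or selenoxide (the Mislow-Evans type).

Start on the left, with the reactant. C8 carries a double bond to the methylene carbon C1 and a single bond to another methylene carbon, C3, and C3 is bonded to selenium. Se7 has a double bond to the oxygen O2, and you see it drawn as a stereocentre. Now the right side: what is the product? It is a chain in which C1 is bonded to O2 and O2 to Se7, with a double bond from C8 to the methylene end C3. Which bonds are new, and which are gone? C1-O2 is the new bond, and C3-Se7 breaks. C8-C3 rises to a double bond, C1-C8 drops to a single bond, and Se7-O2 drops to a single bond. In the product, Se7 has two neighbours, O2 and its methyl carbon.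

One set of geometries, optimised at B3LYP-D3(BJ)/def2-SVP, serves both levels; electronic energies in the gas phase are used throughout; by reaction energy is meant the difference between the reactant and the product, each at its lowest located minimum. This step's reaction energy is -17.7 kcal/mol at B3LYP-D3(BJ)/def2-SVP and -14.8 kcal/mol at ωB97M-V/def2-TZVP, a shift of +2.9 kcal/mol. Within the class, over 139 counted steps, the median shift is +8.8 kcal/mol and eight of ten fall between +2.1 kcal/mol and +10.7 kcal/mol; this step is among those counted and lies inside that span. For a further step in this class, the estimate of the reaction energy at ωB97M-V/def2-TZVP is the value at B3LYP-D3(BJ)/def2-SVP plus 8.8 kcal/mol, allowing 6.7 kcal/mol, as far as that span reaches from the median; such a margin covers the move from one level to the other and says nothing of the error left at the second. For this step the rule yields -17.7 kcal/mol plus 8.8 kcal/mol, that is -8.9 kcal/mol; the value computed at ωB97M-V/def2-TZVP is -14.8 kcal/mol, a gap of 5.9 kcal/mol, inside the margin.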